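`N[C:6]1=[C:9](O)C[O:5][C:4]1=[O:8]`

Reading the drawing for my notes: an amino group sits on C6, a hydroxyl group on C9, a methylene carbon links C9 to the ring oxygen O5, and C4 carries the carbonyl oxygen O8, in `N[C:6]1=[C:9](O)C[O:5][C:4]1=[O:8]>>N[C:6](=[C:4]=[O:8])[C@@:9]1(O)C[O:5]1`. The class of this step gathers steps that start from one molecule, drawn from two public data sets and recomputed alike, in each of which, as here, a carbon-oxygen bond forms, a carbon-oxygen bond breaks, a carbon-carbon single bond becomes a double bond and a carbon-carbon double bond becomes a single bond. In the steps of one class the same bonds change and the same ones share an atom; the members have at most 10 non-hydrogen atoms.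

The reactant is a cyclic ester, a five-membered ring of four carbons and one oxygen, with a carbon-carbon double bond in the ring. That double bond joins C6 and C9. C6 is bonded directly to the carbonyl carbon C4, so the amino group stands on the alkene carbon next to the ester group, and the hydroxyl group stands on the alkene carbon next to the methylene carbon. O5 is the ester oxygen, bonded to C4 and to the methylene carbon. In the step, C9-O5 forms and C4-O5 breaks, which opens the ester. C9-C6 drops to a single bond and C4-C6 rises to a double bond. At the saddle point, four of the five labelled atoms form a ring, and the other labelled atom lies outside it. New in the product is an epoxide, a three-membered ring of one oxygen and two carbons. C9 now bears O5, the hydroxyl group, the methylene carbon and C6. C4 has one double bond to C6 and one to O8, a ketene unit, and C6 bears the amino group.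

Geometries from B3LYP-D3(BJ)/def2-SVP; on them electronic energies in the gas phase, barriers from the minimum at the reactant end of the path. This step's barrier is 72.9 kcal/mol at M06-2X/def2-TZVP and 69.8 kcal/mol at ωB97M-V/def2-TZVP: it moves by -3.1 kcal/mol. For that change the class's median is -3.6 kcal/mol over 302 steps computed alike; eight of ten lie between -4.7 kcal/mol and -2.9 kcal/mol; this step lies inside that span. Take the barrier at M06-2X/def2-TZVP of a next step computed alike and add the median of its class; the barrier at ωB97M-V/def2-TZVP should lie within 1.1 kcal/mol of that: of the steps counted, eight of ten or more bear that out. With nothing added this step's barriers at M06-2X/def2-TZVP and at ωB97M-V/def2-TZVP lie 3.1 kcal/mol apart; the class's median added gives a sum of 69.3 kcal/mol, 0.5 kcal/mol away: within the allowance. This step is itself among the 302 steps counted.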